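`CC(=O)N(C)[CH2:8][CH2:5][O:2][C:9](C)=[O:6]`

Let us begin with what stands on the board. C8 carries H8 and a nitrogen, and that nitrogen bears a methyl group and an acetyl group. Its neighbour C5 is a methylene carbon that carries the ester oxygen O2. O2 is joined to C9, and C9 bears a methyl group and the carbonyl oxygen O6. We write the reaction out in full: `CC(=O)N(C)[CH2:8][CH2:5][O:2][C:9](C)=[O:6]>>C[C:9]([OH:6])=[O:2].CC(=O)N(C)[CH:8]=[CH2:5]`. The step drawn here, read from left to right, is an ester pyrolysis (syn elimination of an acid from a carboxylic or carbonic ester). Reading across the arrow, we see that H8-O6 forms, and that H8-C8 and C5-O2 break. C8-C5 rises to a double bond, O2-C9 rises to a double bond, and C9-O6 drops to a single bond. H8, C8, C5, O2, C9 and O6 are the six atoms of the ring at the transition state.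

What would one expect from these structures alone? The forecaster reasoned that the departing acetate would be stabilized only once the proton had largely arrived, so H8-C8 should change before C5-O2. The forecaster concluded that the path would run in two stages, with the hydrogen motion ahead of the carbon-oxygen cleavage. The nitrogen on C8 was expected to donate into the emerging C8-C5 double bond. That help should bring the barrier below the range of simple acetates. The forecaster judged that the transition state would be central.

Now we walk the path. What follows is electronic energy at B3LYP-D3(BJ)/def2-SVP in the gas phase, with each barrier counted from the minimum at the reactant end of the path, wherever nothing else is named. By bond order is meant the Wiberg bond order in the IAO basis, by charge the IAO charge. We put our finger on H8 and on O2: 1% of the way along the stretch of the path in which the bonds change, the electronic energy at B3LYP-D3(BJ)/def2-SVP in the gas phase lies 17.0 kcal/mol above the minimum at the reactant end of the path; H8-O6 measures 1.87 Å (bond order 0.04), H8-C8 measures 1.09 Å (0.89), C5-O2 measures 1.56 Å (0.87).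

Where does the transition state lie on this stretch? 55% of the stretch of the path in which the bonds change lies before the transition state. On its position, the blind forecast that the transition state would be central holds: early or late is judged here by the bond orders: on average the three forming and breaking bonds have come 52% of their way at the transition state (early under 40%, late over 60%), which makes it central; the place on the way, in per cent of the stretch, is a second measure.

How high is the saddle? The climb comes out as a barrier of 54.1 kcal/mol at ωB97M-V/def2-TZVP//B3LYP-D3(BJ)/def2-SVP in the gas phase, in electronic energy, above the minimum at the reactant end of the path. Beside it stands a barrier of 49.8 kcal/mol at B3LYP-D3(BJ)/def2-SVP in the gas phase, in electronic energy, above the minimum at the reactant end of the path. The blind forecast of 40.0 kcal/mol for the barrier in electronic energy above the minimum at the reactant end of the path at B3LYP-D3(BJ)/def2-SVP in the gas phase lies 9.8 kcal/mol under the calculated value.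

Do the bonds change together or one after the other? H8-O6 reaches half of its change at 56% of the stretch of the path in which the bonds change; H8-C8 reaches half of its change at 54% of that stretch; C5-O2 reaches half of its change at 52% of that stretch. The blind forecast that H8-C8 would change before C5-O2 along the path stays open: the calculation does not settle it. The shape of the path comes next: the forecast that the path would run in two stages does not hold: along the path the bonds change in one stage.

We return to H8-O6, H8-C8 and C5-O2: 96% of the way along the stretch of the path in which the bonds change, the electronic energy at B3LYP-D3(BJ)/def2-SVP in the gas phase lies 26.9 kcal/mol above the minimum at the reactant end of the path; H8-O6 measures 0.98 Å (bond order 0.77), H8-C8 measures 1.87 Å (0.06), C5-O2 measures 2.24 Å (0.06). The point at 96% of that stretch is not the path's end: its energy stands 22.3 kcal/mol above the minimum at the product end of the path. The calculation gives a reaction energy of 4.6 kcal/mol at B3LYP-D3(BJ)/def2-SVP in the gas phase, in electronic energy, between the minima at the two ends of the path.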